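I start with what is drawn. The first molecule is `[N-:7]=[N+:6]=[O:1]`, a chain of three atoms: N7, N6 and O1. N7 carries the formal negative charge. N6, in the middle, carries the formal positive charge. O1 stands at the other end and has no formal charge. The second molecule is `c1cncc(C[C:5]#[CH:2])c1`. Its reacting atoms are the two carbons of the triple bond. C5 bears a methylene group, and that methylene links it to a pyridine ring at the third position of the ring. C2 bears a hydrogen.

Now the fork. Each end of the chain has to meet one end of the triple bond. I count two ways to pair them. I write one of them out in full: `[N-:7]=[N+:6]=[O:1].c1cncc(C[C:5]#[CH:2])c1>>c1cncc(C[c:5]2[n:7][n:6][o:1][cH:2]2)c1`. Here O1-C2 forms and N7-C5 forms. The substituted carbon is bonded to nitrogen in the product, `c1cncc(C[c:5]2[cH:2][o:1][n:6][n:7]2)c1`. In the other pairing O1-C5 forms and N7-C2 forms. The substituted carbon is bonded to oxygen in that product, `c1cncc(Cc2cnno2)c1`. Each product holds a ring of five atoms: two carbons, two nitrogens and one oxygen. Two bonds form on each path. Both paths start from the same two molecules.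

Which pairing should come with the lower barrier? The forecaster reasoned, probably mistakenly, that N7 would be the nucleophilic end of the chain, a role that in nitrous oxide usually falls to the oxygen. It reasoned that the bond from N7 to carbon would lead the bond from O1. The forecaster thought that the pyridylmethyl group would act as an ordinary alkyl group. It thought that this group would pull the frontier orbitals toward C2. That would give C2 the larger coefficient. N7 should then reach C2 with better overlap, and O1 should settle onto C5 in the second bond. N7 attacking C5 would meet a smaller coefficient. The forecaster expected that the substituted carbon at oxygen path would have the lower barrier.

Energies are given in electronic energy at ωB97M-V/def2-TZVP//B3LYP-D3(BJ)/def2-SVP in the gas phase and a barrier is counted from the separated molecules, unless something else is named. The blind forecast that the substituted carbon at oxygen path would have the lower barrier does not hold: the barrier in electronic energy above the separated molecules at ωB97M-V/def2-TZVP//B3LYP-D3(BJ)/def2-SVP in the gas phase on the substituted carbon at nitrogen path, 28.9 kcal/mol, and that on the substituted carbon at oxygen path, 28.3 kcal/mol, are about the same.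

I go to the saddle points next. At each one the reacting atoms form a ring of five atoms. I take the new bonds path by path. The substituted carbon at nitrogen path shows O1-C2 at 2.11 Å and N7-C5 at 2.04 Å at the transition state of the substituted carbon at nitrogen path. On the other path the optimised structure has O1-C5 at 2.17 Å and N7-C2 at 2.02 Å at the transition state of the substituted carbon at oxygen path. The bond orders are of Wiberg's kind, in the IAO basis and the charges are IAO charges, at B3LYP-D3(BJ)/def2-SVP. How far has each path come at its saddle point? The transition state is early in both paths.

I set the two barriers side by side once more. The barrier in electronic energy above the separated molecules at ωB97M-V/def2-TZVP//B3LYP-D3(BJ)/def2-SVP in the gas phase of the substituted carbon at oxygen path and that of the substituted carbon at nitrogen path lie 0.6 kcal/mol apart, which counts as about the same. The substituted carbon at oxygen path and the substituted carbon at nitrogen path lie too close to name a winner.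

Now I go through the charges atom by atom. I begin with N7: the charge on N7 at the transition state of the substituted carbon at nitrogen path, -0.16 e, and that at the transition state of the substituted carbon at oxygen path, -0.14 e, are about the same. Next I write down -0.27 e on O1 at the transition state of the substituted carbon at nitrogen path and -0.29 e on O1 at the transition state of the substituted carbon at oxygen path. Then the two carbons of the triple bond. On the substituted carbon at nitrogen path I note -0.17 e on C2 at the transition state of the substituted carbon at nitrogen path and -0.02 e on C5. On the other path I note -0.21 e on C2 at the transition state of the substituted carbon at oxygen path and 0.03 e on C5.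

The products remain. The reaction energy in electronic energy between the separate, relaxed molecules of the two sides at ωB97M-V/def2-TZVP//B3LYP-D3(BJ)/def2-SVP in the gas phase on the substituted carbon at oxygen path, -46.8 kcal/mol, is lower than that on the substituted carbon at nitrogen path, -45.2 kcal/mol.

I close with one more pair of barriers. The barrier in electronic energy above the separated molecules at B3LYP-D3(BJ)/def2-SVP in the gas phase on the substituted carbon at nitrogen path, 23.6 kcal/mol, and that on the substituted carbon at oxygen path, 22.9 kcal/mol, are about the same.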